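On seeing `[CH4:5].[H]/[N:7]=[CH:1]/[N:3]=[C:4]=C>>C=[C:4](/[N:3]=[CH:1]\[NH2:7])[CH3:5]`, the forecaster thought of a group transfer across a conjugated chain. Partner A is `[CH4:5]`, which bears C5 and H5, and partner B is `[H]/[N:7]=[CH:1]/[N:3]=[C:4]=C`, which bears C1, N3, C4 and N7. The drawn structures fix the bookkeeping. C5-C4 forms, N7-H5 forms and C5-H5 breaks. Along the chain, N7-C1 drops to a single bond, C1-N3 rises to a double bond and C4-N3 drops to a single bond.

The forecaster reasoned that H5, C5, C4, N3, C1 and N7 would make up a six-membered cyclic arrangement. It judged partner A to be the least activated hydrogen donor possible. The forecaster argued that its carbon-hydrogen bond would be strong and unpolarized, with no lone pair or pi system to support partial charge at C5 during the stretch. The other end of the arrangement was expected to be more cooperative. The forecaster reasoned that C4, the central carbon of the ketenimine unit, would be electrophilic and that N7 would be basic. It also reasoned that the cyclic arrangement would ease the transfer. Even so, the forecaster concluded that breaking this bond while attaching so poor a nucleophile to a cumulated carbon should demand more than the ene reactions of activated donors. It expected the difficulty of activating partner A to push the stretching of C5-H5 some way along, with C5-C4 still long. The forecaster judged that the transition state would be central along the path.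

How high is the climb, how long are the changing bonds, and where on the path does the transition state stand? In the calculation, the path has a single stage, with a single imaginary frequency of 1540i cm-1. A convention is needed before any height can be stated: energies are given in electronic energy at ωB97M-V/def2-TZVP//B3LYP-D3(BJ)/def2-SVP in the gas phase, unless something else is named, and a barrier is counted from the complex of the two partners. For the height of this single stage, the calculation gives a 44.5 kcal/mol barrier in electronic energy above the complex of the two partners at ωB97M-V/def2-TZVP//B3LYP-D3(BJ)/def2-SVP in the gas phase. The blind forecast of 55.0 kcal/mol for the barrier in electronic energy above the complex of the two partners at ωB97M-V/def2-TZVP//B3LYP-D3(BJ)/def2-SVP in the gas phase lies 10.5 kcal/mol over the calculated value. Across the whole step the calculation has a reaction energy of -31.9 kcal/mol in electronic energy between the minima at the two ends of the path at ωB97M-V/def2-TZVP//B3LYP-D3(BJ)/def2-SVP in the gas phase.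

Now the geometry of the three bonds that form and break. For the carbon-hydrogen bond of partner A, the path runs from a C5-H5 distance of 1.10 Å at the reactant end of the path to a C5-H5 distance of 1.33 Å at the transition state. The forecast of 1.38 Å for C5-H5 is 0.05 Å longer than the calculated value and counts as a hit. The new carbon-carbon bond settles at a C5-C4 distance of 1.51 Å at the product end of the path, against a C5-C4 distance of 2.17 Å at the transition state. The forecast of 2.15 Å for C5-C4 is 0.02 Å shorter than the calculated value and counts as a hit. The new nitrogen-hydrogen bond shows an N7-H5 distance of 1.36 Å, against an N7-H5 distance of 1.01 Å at the product end of the path.

The motion in the imaginary mode can be divided among the same three bonds. Of the stretching of the three forming and breaking bonds in the imaginary mode, N7-H5 makes up 51%. Likewise, of the stretching of the three forming and breaking bonds in the imaginary mode, C5-H5 makes up 48%. For the carbon-carbon bond, of the stretching of the three forming and breaking bonds in the imaginary mode, C5-C4 makes up 1%.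

Electronic structure comes next, and charges are IAO charges and bond orders are Wiberg bond orders in the IAO basis, at B3LYP-D3(BJ)/def2-SVP. The three bonds that form and break carry C5-C4 with a bond order of 0.37 at the transition state, N7-H5 with a bond order of 0.40 and C5-H5 with a bond order of 0.47. The chain of partner B carries N7-C1 with a bond order of 1.57, C1-N3 with a bond order of 1.33 and C4-N3 with a bond order of 1.56. Charge moves between the two molecules as well: partner A has given up 0.09 e of charge at the transition state, and partner B has taken up 0.09 e of charge at the transition state.

Expressed as progress, C5-C4 stands at 36% of its change in bond order at the transition state, N7-H5 stands at 44% of its change in bond order, and C5-H5 stands at 51% of its change in bond order. The three forming and breaking bonds have made 44% of their change in bond order on average. These changes come with a synchronicity of 0.91 at the transition state. That leaves the position along the path. The blind forecast that the transition state would be central holds: the transition state is central.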